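What does it cost to make the one new bond of this step and break the one old bond?

The step as drawn is `c12CC(C)([C@H](NC(=O)CN3CCCC3)c2[c:1](c(cc1C)C)[O-:2])C.C[CH2:4][Br:6]>>CC1(C)Cc2c(cc([c:1]([O:2][CH2:4]C)c2[C@H]1NC(=O)CN1CCCC1)C)C.[Br-:6]`.

The drawing shows a substitution of halide by an aryloxide.

Which bonds have to change, and what sits on the reacting atoms? O2-C4 forms and C4-Br6 breaks. O2 carries the negative charge and is bonded to the ring carbon C1. One ring neighbour of C1 carries a methyl group; the other is shared with a second ring. C4 bears a methyl group, two hydrogens and Br6. The benzene ring of the substrate is fused to a five-membered ring, which holds a carbon with two methyl groups and the carbon bearing the amide nitrogen.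

How close to a line do the three reacting atoms stand at the saddle point? The computed structure shows O2-C4-Br6 at 162° in the transition state.

How long are the two reacting bonds in that structure? The saddle point shows 2.07 Å for O2-C4 and 2.46 Å for C4-Br6 at the transition state. Beside these stand a C4-Br6 distance of 1.98 Å at the reactant end of the path and an O2-C4 distance of 1.45 Å at the product end.

What do the bond orders say? Here GFN2-xTB yielded the Wiberg bond orders and the charges. The computation returns a bond order of 0.31 for O2-C4 in the transition structure and a bond order of 0.50 for C4-Br6. C1-O2, drawn single on both sides of the reaction, has a bond order of 1.30 for C1-O2.

Which partner gives electrons? The substrate has given up charge at the saddle point, and the bromoethane has taken up charge at the saddle point.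

That leaves the cost asked about at the opening. The measure is gas-phase electronic energy, from the two partners' complex, where nothing else is named. Both energies and geometries were computed with the neural network potential OrbMol v2. For this step the calculation yields a 16.9 kcal/mol barrier. The barrier comes from one starting conformer. The potential aims to copy ωB97M-V/def2-TZVPD.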